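At first sight of the two structures, the forecaster thought of the carbon end of the dipole as the reactive end. Partner A is `C[N-:6][N+:9]#[C:2]C(F)(F)F`, which bears C2, N6 and N9, and partner B is `[CH2:7]=[CH:4]CCC`, which bears C4 and C7. In partner A the trifluoromethyl group stands on C2 and the methyl group on N6, with a formal plus on N9 and a formal minus on N6. N9 sits between C2 and N6, so the three atoms of the dipole form one chain. In partner B the propyl chain stands on C4, and C7 is the plain methylene end. The drawn product shows what has to happen: C2 joins C4, N6 joins C7, and a ring of five atoms closes through C2, N9, N6, C7 and C4. C4-C7 drops to a single bond, and C2-N9 is drawn triple in partner A and double in the ring. The methyl group and the trifluoromethyl group both end up on that ring.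

The forecaster reasoned that the trifluoromethyl group would make C2 more electrophilic still. It expected C2-C4 to be the shorter of the two new contacts at the saddle point because the dipole carbon should be the reactive terminus, and it expected N6-C7 to be the longer one. On energy, the forecaster reasoned that an electron-poor dipole paired with a mildly electron-rich alkene should lower the barrier. On the shape of the saddle point, it reasoned that the new bonds should still be long there, and that a reaction giving off energy should reach that point before the midpoint. The forecaster concluded that the transition state would be early.

Now the calculated saddle point, starting with the carbon-carbon contact. The optimised structure has C2-C4 at 2.33 Å at the transition state. The forecast of 2.20 Å for C2-C4 came out 0.13 Å too short, which counts as a hit. The same structure has N6-C7 at 2.51 Å. The forecast of 2.42 Å for N6-C7 came out 0.09 Å too short, which counts as a hit. The finished ring carries C2-C4 at 1.52 Å at the product end of the path and N6-C7 at 1.47 Å. A single imaginary frequency of 260i cm-1 belongs to this structure, and the path has a single stage. Of the stretching of the two forming bonds in the imaginary mode, C2-C4 makes up 62%.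

Next come the bonds themselves: the charges are IAO charges and the bond orders are of Wiberg's kind, in the IAO basis, at B3LYP-D3(BJ)/def2-SVP. The bond order of C2-C4 at the transition state, 0.23, and that of N6-C7, 0.19, are about the same. The bonds that the partners bring along stand at a C2-N9 bond order of 2.00 at the transition state, a C4-C7 bond order of 1.72 and an N6-N9 bond order of 1.54. C2-C4 has made 23% of its change in bond order, and N6-C7 has made 19% of its change in bond order. The two forming bonds have made 21% of their change in bond order on average. The blind forecast that the transition state would be early holds: this is an early transition state.

That leaves the energy. What follows is electronic energy at ωB97M-V/def2-TZVP on geometries from B3LYP-D3(BJ)/def2-SVP in the gas phase wherever nothing else is named, with each barrier counted from the complex of the two partners. For the step as a whole, the calculation has a reaction energy of -71.1 kcal/mol in electronic energy between the minima at the two ends of the path at ωB97M-V/def2-TZVP//B3LYP-D3(BJ)/def2-SVP in the gas phase. How much does it cost to distort each partner on the way to the saddle point? The electronic distortion energy of partner A at B3LYP-D3(BJ)/def2-SVP in the gas phase, 10.3 kcal/mol, is larger than that of partner B, 3.3 kcal/mol. The 10.3 kcal/mol of electronic energy to distort partner A, the 3.3 kcal/mol of electronic energy to distort partner B and the electronic interaction energy of -11.4 kcal/mol between them add up to the barrier of 2.2 kcal/mol in electronic energy above the separated molecules at B3LYP-D3(BJ)/def2-SVP in the gas phase. Beside that stands a barrier in electronic energy above the complex of the two partners at B3LYP-D3(BJ)/def2-SVP in the gas phase that comes to 7.8 kcal/mol. Keep basis-set superposition in mind: with a double-zeta basis, partners that sit close use each other's basis functions, so the complex and the saddle point both come out a few kcal/mol too low relative to the separated molecules.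

The choice of surroundings is the next question. Going from the gas phase to the SMD (solvation model based on density) continuum model of acetonitrile at B3LYP-D3(BJ)/def2-SVP, in electronic energy, raises the barrier, counted from the separated molecules, by 1.7 kcal/mol. Going from the gas phase to the SMD (solvation model based on density) continuum model of toluene at B3LYP-D3(BJ)/def2-SVP, in electronic energy, moves the barrier, counted from the separated molecules, by 0.9 kcal/mol, which counts as about the same.

The last question is the height of the climb. Here the calculation arrives at a barrier in electronic energy above the complex of the two partners at ωB97M-V/def2-TZVP//B3LYP-D3(BJ)/def2-SVP in the gas phase that comes to 10.7 kcal/mol. The blind forecast of 13.0 kcal/mol for the barrier in electronic energy above the complex of the two partners at ωB97M-V/def2-TZVP//B3LYP-D3(BJ)/def2-SVP in the gas phase came out 2.3 kcal/mol too high.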